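How high is the barrier for `C1CNCCC1c1c([C:1]#[CH:5])c(N)nc(-c2c(OCC3CC3)cccc2O)c1.[N+:3](=[N-:6])=[N:9]Cc1ccc(cc1)F>>c1(N)c(-[c:1]2[n:6][n:3][n:9]([cH:5]2)Cc2ccc(cc2)F)c(cc(n1)-c1c(O)cccc1OCC1CC1)C1CCNCC1`, and how long are the two new bonds at the saddle point?

The forecaster thought that the azide and the alkyne would both have to distort substantially before orbital overlap could repay the cost. The forecaster saw the drawings, the changing bonds, the method and what was asked, but no number. It reasoned that this cost should make the addition slow. The forecaster judged that the aryl group on the alkyne would offer only modest electronic help. It argued that the pyridine ring should be somewhat electron-poor, and that its amino group should donate against that. The forecaster reasoned that contacts between the azide and the amino or hydroxyl groups should stabilise the reactants. It expected part of that stabilisation to be lost at the saddle point, and that loss should raise the barrier slightly.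

The forecaster expected C5-N9 to be the shorter of the two new bonds at the transition state. It reasoned that C5 should be unhindered and that N9 should be the more nucleophilic end. It also thought that partial bonding there would leave developing character on C1 that the aryl ring could stabilise. The forecaster expected C1-N6 to be the longer bond, since C1 would be flanked by the two ortho substituents on the ring.

Now look at the drawing itself. In kind, the step is a cycloaddition of an azide to a terminal alkyne that gives the 1,4-triazole. In the reactants, C1 and C5 are the two alkyne carbons: C5 carries the terminal hydrogen and C1 is attached to the pyridine ring. N9 carries the fluorobenzyl group, N3 is the middle nitrogen of the azide and N6 is its terminal nitrogen. The product carries a five-membered triazole ring, closed by the new bonds C5-N9 and C1-N6.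

Let us turn to the calculation. Both geometries and energies were produced by a neural network potential, OrbMol v2. The potential mimics ωB97M-V/def2-TZVPD. Energies and geometries both include a correction from a small network taught on similar steps at the potential's target DFT level. Barriers are counted from the complex of the two partners, as gas-phase electronic energy.

Take the height first. This step comes out with a barrier of 24.8 kcal/mol. The blind guess of 23.0 kcal/mol for the barrier lay 1.8 kcal/mol too low. Between the two sides of the step stands an energy of reaction of -67.3 kcal/mol between the path's two minima. The barrier is counted from a single conformer and arrangement of the partners, and a lower one is not ruled out.

Now look at the transition state. Charges and Wiberg bond orders are from GFN2-xTB. The bonds of the alkyne and the azide show a C5-C1 bond order of 2.52 at the saddle, an N9-N3 bond order of 1.45 and an N3-N6 bond order of 2.09. The two new bonds show a C5-N9 bond order of 0.28 and a C1-N6 bond order of 0.23. Between the partners, the substrate has given up electron density at the transition state, and the fluorobenzyl azide has taken up electron density at the saddle point.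

That leaves the lengths. For scale, the finished ring has a C5-N9 distance of 1.35 Å at the path's end and a C1-N6 distance of 1.37 Å at the path's product end. The saddle point itself has C5-N9 at 2.08 Å in the transition structure. The guess of 2.03 Å for C5-N9 ended up 0.05 Å too short. The second new bond measures a C1-N6 distance of 2.23 Å in the transition state. The guess of 2.28 Å for C1-N6 was 0.05 Å too long.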